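`CO[C@H:9]1[C:8](=O)[CH:6]=[C:7]1C1CC1`

C8-C9 breaks, and no new bond forms between atoms that were apart at the start. C8-C6 rises to a double bond, C7-C9 rises to a double bond, and C6-C7 drops to a single bond. With the reacting atoms labelled, the whole change is `CO[C@H:9]1[C:8](=O)[CH:6]=[C:7]1C1CC1>>CO/[CH:9]=[C:7](\C1CC1)[CH:6]=[C:8]=O`.

The starting material is `CO[C@H]1C(=O)C=C1C1CC1`, or with its labels `CO[C@H:9]1[C:8](=O)[CH:6]=[C:7]1C1CC1`. It is a four-membered carbon ring with a ketone in the ring and one ring double bond. Going round the ring, the atoms are C9, C8, C6 and C7, and C7 is joined back to C9. C8 is the ketone carbon. C6 carries one hydrogen and is double-bonded to C7. C7 carries the cyclopropyl group. C9 carries the methoxy group, attached through its oxygen, and one hydrogen, and it is the one stereocentre drawn in the molecule. The methoxy group therefore sits directly on one end of the bond that breaks, and the cyclopropyl group sits on the neighbouring ring carbon.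

The product is `CO/C=C(/C=C=O)C1CC1`, or with its labels `CO/[CH:9]=[C:7](\C1CC1)[CH:6]=[C:8]=O`. This is an open chain, and the four-membered ring is gone. C8 stands at one end of the chain, with two double bonds side by side: one to its oxygen and one to C6. C6 keeps its hydrogen and links that end to C7. C7 still carries the cyclopropyl group. C9 stands at the other end of the chain as an alkene carbon, still holding the methoxy group and its hydrogen, so its stereocentre is gone. The cyclopropyl ring comes through unopened. No atom is gained or lost, so one molecule simply becomes an isomer of itself.

As drawn, this reaction is an electrocyclic ring opening of a cyclobutenone to a vinylketene; a card of that class is counted over 42 such reactions that we have computed ourselves, each with a path that joins its two ends; all of them are computed here along the path that forms the new stereogenic double bond in the (E) form, and have an alkyl group as their varied group. The level is ωB97M-V/def2-TZVP//B3LYP-D3(BJ)/def2-SVP in the gas phase, the energies are electronic, and a barrier counts from the minimum at the reactant end of the path. The card's barriers have a median of 29.1 kcal/mol; eight of ten lie between 25.0 kcal/mol and 33.3 kcal/mol. How far such an estimate carries, the members show: left out in turn and given the median of the others, they are missed by 2.5 kcal/mol on the mean; for 48% of them the estimate lies within two kcal/mol. For this reaction the estimate, the median of the other members, is 29.1 kcal/mol. Computed for this reaction itself, the barrier is 24.7 kcal/mol. Among the card's barriers this one lies under the lower end of the span that holds eight of ten. The estimate missed by 4.4 kcal/mol, too high; that is larger than the card's mean error of 2.5 kcal/mol. At the saddle point, C8-C9: between 2.09 Å and 2.19 Å in eight of ten of the card's reactions, 2.12 Å by the card's estimate, 2.09 Å in the calculation. Judged by how far the bond changes have come, the transition state is central.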